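`C[C:4](=[O:6])/[CH:5]=[C:9](/c1cccc(F)c1)[CH3:2]`

Notes to self on this enone. C4 carries the carbonyl oxygen O6 and a methyl group. C5 bears a single hydrogen and links C4 to C9. C9 carries a fluorinated phenyl ring and the methyl carbon C2, and H2 is one of the hydrogens on C2. The step as drawn: `C[C:4](=[O:6])/[CH:5]=[C:9](/c1cccc(F)c1)[CH3:2]>>C/[C:4]([OH:6])=[CH:5]/[C:9](c1cccc(F)c1)=[CH2:2]`. The step drawn here, read from left to right, is a [1,5] sigmatropic shift of hydrogen from a methyl group, cis to the carbonyl group, to the oxygen of an enone or enal, giving a dienol.

Reading the two sides: H2-O6 forms and H2-C2 breaks. C4-O6 drops to a single bond, C5-C4 rises to a double bond, C9-C5 drops to a single bond, and C2-C9 rises to a double bond.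

The forecaster reasoned that the barrier would be paid for by a hydrogen partly detaching from a methyl carbon while the pi system reorganizes, mistakenly taking that carbon to be unactivated when it is in fact allylic. It reasoned that moving hydrogen from carbon to oxygen at the cost of a carbonyl group would be uphill. The transition state should then resemble the dienol, with the hydrogen closer to O6 than to C2 at the energy peak. The forecaster concluded that the transition state would be late. It expected H2-C2 to change before H2-O6. The forecaster pictured a path in one stage: one cyclic rearrangement over a single ridge with no intermediate.

Now to the calculation. The setting, unless another is named: electronic energy, B3LYP-D3(BJ)/def2-SVP, the gas phase, with a barrier measured from the minimum at the reactant end of the path. Charges are IAO charges and bond orders are Wiberg bond orders in the IAO basis.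

Watch H2, bonded to C2 in the reactant. At 2% of the stretch of the path in which the bonds change, the electronic energy at B3LYP-D3(BJ)/def2-SVP in the gas phase is 9.9 kcal/mol above the minimum at the reactant end of the path, with H2-O6 at 1.80 Å (bond order 0.05), H2-C2 at 1.10 Å (0.87).

Where does the transition state lie? 42% of the stretch of the path in which the bonds change lies before the transition state. The blind forecast that the transition state would be late does not hold: the two forming and breaking bonds have made 53% of their change in bond order at the transition state, on average: by that measure (under 40% early, over 60% late) it is central; where it lies on the way, in per cent of the stretch, is another measure.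

How high is the saddle point? The calculation arrives at a barrier that comes to 28.7 kcal/mol in electronic energy above the minimum at the reactant end of the path at ωB97M-V/def2-TZVP//B3LYP-D3(BJ)/def2-SVP in the gas phase. Beside it stands a barrier that comes to 26.2 kcal/mol in electronic energy above the minimum at the reactant end of the path at B3LYP-D3(BJ)/def2-SVP in the gas phase. The blind forecast of 38.0 kcal/mol for the barrier in electronic energy above the minimum at the reactant end of the path at B3LYP-D3(BJ)/def2-SVP in the gas phase was 11.8 kcal/mol too high.

And the sequence of H2-C2 and H2-O6? H2-C2 reaches half of its change at 40% of the stretch of the path in which the bonds change, and H2-O6 reaches half of its change at 42% of that stretch. At the transition state, H2-C2 and H2-O6 are about equally far along. The blind forecast that H2-C2 would change before H2-O6 along the path stays open: the calculation does not settle it.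

On the shape of the path, the forecast that the path would run in one stage holds: the path runs in one stage.

Next point on the path: H2-O6 and H2-C2 once more. At 74% of the stretch of the path in which the bonds change, the electronic energy at B3LYP-D3(BJ)/def2-SVP in the gas phase is 17.0 kcal/mol above the minimum at the reactant end of the path, with H2-O6 at 0.99 Å (bond order 0.73), H2-C2 at 1.74 Å (0.11). The path goes on beyond the point at 74% of that stretch: the energy there is still 6.7 kcal/mol above the minimum at the product end of the path. The step carries a reaction energy of 10.3 kcal/mol in electronic energy between the minima at the two ends of the path at B3LYP-D3(BJ)/def2-SVP in the gas phase.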